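The bonds at issue in `COc1ccc([C:7]2=[C:2](Cl)[C@@H:1]3CC[C@H:8]2[C:4]3=[O:9])cc1>>COc1ccc([C:7]2=[CH:8]CC[CH:1]=[C:2]2Cl)cc1.[C-:4]#[O+:9]` are C1-C4 and C8-C4: both break, and no bond forms between atoms that were apart. The reactant is a ketone in which the carbonyl carbon C4, doubly bonded to O9, has C1 and C8 as its two other neighbours. C1 and C8 are also members of a six-membered carbon ring, joined on one side by two methylene groups and on the other by the sequence through C2 and C7, and C4 spans that ring as a one-atom link. C1 and C8 each carry one hydrogen. C2 and C7 are joined by a double bond, with C2 bonded to C1 and C7 bonded to C8. C2 bears a chlorine atom. C7 bears a phenyl ring, and that ring carries a methoxy group para to C7. C4 and O9 depart as carbon monoxide, in which C4 is bonded to O9 alone, and C4-O9 rises to a triple bond. In the remaining six-membered ring, C1-C2 rises to a double bond, C7-C8 rises to a double bond, and C2-C7 drops to a single bond. C1 and C8 now each bear one hydrogen and a double bond in place of the link to C4.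

33 reactions that we have computed ourselves make up a card (the numbers of one class's reactions, counted together) of this reaction's class: each is, as drawn, a cheletropic loss of carbon monoxide from a cyclic ketone to a diene; all of them start from a 7-norbornenone with groups on both carbons of the double bond; they have 15 to 19 non-hydrogen atoms in all. The setting: electronic energy, ωB97M-V/def2-TZVP//B3LYP-D3(BJ)/def2-SVP, the gas phase; a barrier is measured from the minimum at the reactant end of the path. Half of the card's barriers lie under 38.1 kcal/mol, half over it; the middle eight tenths reach from 35.6 kcal/mol to 39.3 kcal/mol. Estimating each member by the median of all the others gives a mean absolute error of 1.2 kcal/mol, and 82% of the members come out within two kcal/mol. Without this reaction in the count the card's median, its estimate, is 38.1 kcal/mol. Computed for this reaction itself, the barrier is 39.4 kcal/mol. Of the card's barriers eight in ten fill a range, and this one lies at its upper edge, within 0.1 kcal/mol of that end. Estimate and calculation lie 1.3 kcal/mol apart, the estimate too low; on the mean the card errs by 1.2 kcal/mol, so this miss is about as large. Of the two breaking bonds the card counts, in each reaction, the shorter and the longer; at the saddle point, in eight of ten of the card's reactions the shorter breaking bond (C8-C4 here) measures between 1.96 Å and 2.10 Å; the card's estimate is 2.05 Å, the calculated length 2.05 Å; in eight of ten of the card's reactions the longer breaking bond (C1-C4 here) measures between 2.11 Å and 2.27 Å; the card's estimate is 2.16 Å, the calculated length 2.15 Å.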